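In `[O:8]=[CH:6][CH2:9][SiH3:1]>>[O:8]([CH:6]=[CH2:9])[SiH3:1]`, which bonds change, and how high is the barrier?

Start with the bonds that have to be made and broken. Si1-O8 forms and Si1-C9 breaks. Those two are the whole business at silicon: the silyl group stands on carbon C9 on the left of the arrow and on oxygen O8 on the right, and its three hydrogens stay with it.

Now read the chain that links those two atoms. On the left, O8 is doubly bonded to C6, C6 carries one hydrogen and is singly bonded to C9, and C9 is a methylene carbon that carries Si1. The reactant is an aldehyde with the silyl group on the carbon next to the carbonyl carbon. On the right, O8 carries Si1 and is singly bonded to C6, and C6 is doubly bonded to C9, now a methylene end. The product is a silyl enol ether.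

Taking silicon off carbon and placing it on oxygen leaves the chain of three atoms to rearrange its bonds. C9-C6 rises to a double bond. C6-O8 drops to a single bond. Count the bonds at each atom and the books balance: C9 trades its bond to silicon for a second bond to C6, C6 trades its second bond to O8 for that new one to C9, and O8 trades its second bond to C6 for the bond to Si1. Every hydrogen stays where it is drawn: one on C6, two on C9, three on Si1. Reactant and product are isomers, and all four changes belong to the one step drawn.

What remains is how high the saddle point between the two minima stands. Energies are electronic, at B3LYP-D3(BJ)/def2-SVP; the barrier is counted from the minimum at the reactant end of the path; each number in a solvent rests on single points at the gas-phase geometries and is set against the gas phase; 0.5 kcal/mol or less counts as about the same. For this transfer of the silyl group, the calculation finds a barrier of 33.2 kcal/mol in the gas phase. The path runs from the aldehyde `[O:8]=[CH:6][CH2:9][SiH3:1]` to the silyl enol ether `[CH2:9]=[CH:6][O:8][SiH3:1]`. In the conductor-like model acetonitrile raises the barrier by 0.6 kcal/mol and toluene raises it by 0.3 kcal/mol: the second counts as about the same as in the gas phase. In SMD acetonitrile raises the barrier by 0.7 kcal/mol and toluene raises it by 0.7 kcal/mol. Which of the two continuum models is used, the conductor-like one or SMD, moves the barrier by no more than 0.5 kcal/mol for either solvent. Charges are IAO charges. The labelled atoms are the silicon Si1, the oxygen O8 and the two carbons C6 and C9 as drawn, and the bonds that change at them are Si1-O8, which forms, Si1-C9, which breaks, C9-C6, which rises to a double bond, and C6-O8, which drops to a single bond. The labelled atoms bear 0.11 e more charge, whatever its sign, at the transition state than at the reactant end of the path. Of every 100 steps computed alike whose labelled atoms bear over 0.10 e more charge, signs aside, at the transition state, acetonitrile in the conductor-like model lowers the barrier in 62, leaves it about the same in 21 and raises it in 17: this step is one of the 17 with the higher barrier; in SMD acetonitrile raises this step's barrier.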